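How high is the barrier for the motion in this molecule? The structure is `[O:3]=[C:2]([CH:8]1CCOCC1)[NH:5][c:4]1cc(-c2cccnc2)cc[c:7]1[NH2:6]`. The step is a rotation around the bond from carbon to nitrogen of an N-aryl amide. The central benzene ring holds the amide nitrogen N5 on C4 and an amino group on the neighbouring carbon C7, and H6 is a hydrogen of that amino group. The neural network potential OrbMol v2 produced both energies and geometries. The ring atom across from C7 carries a pyridine ring. N5 bears H5 and is joined to the carbonyl carbon C2, which holds O3 and C8. C8 belongs to a saturated tetrahydropyran ring, with the ring oxygen across from it.

The axis C2-N5 has O3 and C8 at its carbon end and C4 and H5 at its nitrogen end, while the amino group stands beside the amide on the benzene ring. The drawing fixes these connections and leaves the shape open. Which group on N5 lies on the side of O3 at each end of the path? What happens to the axis and to the geometry at N5 in the transition state? Does H6 stay by O3? Do the neighbouring bonds turn with the axis?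

The shape is read before the turn, at the transition state and after the turn. C4 and H5 trade places: C4 is on the side of O3 before the turn, H5 after the turn. The torsion O3-C2-N5-H5 is about -175° before the turn, 60° at the transition state and about 5° after the turn. At the saddle point the dihedral angle O3-C2-N5-C4 comes to -59°; it is about -5° before the turn and about 170° after the turn. At the saddle point both groups on N5 lean toward O3, one on each face of the carbonyl plane. The bonds at the carbonyl carbon follow. C2-N5 passes from 1.36 Å through 1.45 Å at the saddle point to 1.37 Å. At the transition state C2-O3 comes to 1.21 Å; it is 1.22 Å before the turn and 1.22 Å after the turn. C2-C8 measures 1.50 Å in the transition structure, against 1.52 Å before the turn and 1.52 Å after the turn. The nitrogen comes next. At the transition state the total of the bond angles around N5 comes to about 330°; it is 359° before the turn and 358° after the turn. The amino group on C7 enters through its hydrogen. The distance H6···O3 goes from 2.0 Å through 2.1 Å in the transition structure to 3.7 Å. C4-N5 turns as well on the way. The departure from flat about C4-N5 reads about 85° in the transition state, against about 55° before the turn and about 85° after the turn. The group joined through C2-C8 turns as well. The potential was trained to match ωB97M-V with def2-TZVPD. The energies come last. The zero is the first minimum, in gas-phase electronic energy. The path requires a climb of 15.9 kcal/mol to the saddle point. The barrier rests on one initial conformer. The end point of the path faces a barrier of 14.8 kcal/mol for the way back. Counted from the start, the final form is 1.1 kcal/mol higher. Just one of the two paths over the top was followed.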